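The walk starts at the fluorinated end of this structure: `O=c1cc([CH2:2][n:9]2c3ccccc3[n:4][c:7]2-[c:8]2[c:5]([CH3:3])ccn[cH:6]2)c2ccc(F)c(F)c2[nH]1`. Both energies and geometries are those of OrbMol v2, a neural network potential. At that end a benzene ring carries fluorine on adjacent carbons and is fused to a pyridinone ring, whose nitrogen bears a hydrogen and whose carbonyl carbon stands next to that nitrogen. The pyridinone carbon opposite the nitrogen holds a methylene group, and H2 is one of the hydrogens on this methylene carbon. The same methylene carbon is bonded to N9 of a benzimidazole, a benzene ring fused to an imidazole ring that contains both N9 and N4, with C7 between them. C7 is bonded in turn to C8 of a pyridine ring, and the bond C8-C7 is the moving part. On that pyridine ring C5 and C6 flank C8, C6 stands next to the ring nitrogen, H6 is the hydrogen on C6, and H3 belongs to the group on C5. The motion is a turn about the bond linking two aromatic rings, through the flat form. Around C8-C7, N9 bears a methylene carbon, N4 is bare, C5 bears a methyl group and C6 bears a hydrogen. In the flat form C5 lines up with N4, and C6 with N9.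

The drawing leaves several matters open. How far from the plane do the rings rest in each minimum, and how completely do they reach it at the saddle? Which contact is the tightest on each edge of the passage? Does the bond C8-C7 alter its length on the way through? What does the passage cost, and do start and end lie level?

The geometry answers first. At the saddle point the twist of one ring against the other comes to 4°; it is about 55° in the first minimum and about 50° in the second minimum. At the saddle point the torsion C5-C8-C7-N9 comes to 175°. On the edge where C5 faces N4, the closest contact at the saddle point is H3···N4 at 2.50 Å. On the edge where C6 faces N9, the closest contact at the transition state is H6···H2 at 1.86 Å. At the saddle point the angle C6-C8-C7 comes to 122°; it is 119° in the first minimum and 120° in the second minimum. C8-C7 goes from 1.48 Å through 1.48 Å in the transition state to 1.47 Å. The potential stands in for ωB97M-V in def2-TZVPD.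

The energies answer the remaining questions. Energies are gas-phase electronic energy, counted from the starting minimum, except where stated. The passage takes a climb of 6.6 kcal/mol in electronic energy to the saddle point, and it carries a free energy barrier of 8.1 kcal/mol at 298 K (low modes treated after Grimme). The path was traced from a single starting conformer. End minus start comes to 0.3 kcal/mol in electronic energy, and the two count as level. The free energy of the step at 298 K comes to 0.3 kcal/mol. The passage with C5 facing N9 was not computed.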